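`C[C:8](N)=[O:2].C[CH2:9]O`

As drawn, the carbonyl carbon C8 of acetamide, `C[C:8](N)=[O:2]`, carries a methyl group and an amino group beside its double bond to O2. The methylene carbon C9 of ethanol, `C[CH2:9]O`, carries a methyl group, a hydroxyl group and two hydrogens, one of which is the named H9. The step under discussion is `C[C:8](N)=[O:2].C[CH2:9]O>>C[C@@:8](N)([OH:2])[C@H:9](C)O`. By its class are meant the steps of two public data sets, computed anew, that share its pattern of bonds formed, broken and changed in order between the same elements.

Two bonds form and one breaks. The C9-H9 bond breaks and the H9-O2 bond forms, so this hydrogen passes from the carbon of ethanol to the oxygen of the amide. The C9-C8 bond forms and links the two carbon skeletons. C8-O2 drops to a single bond. At the saddle point the reacting atoms C8, O2, H9 and C9 form a ring of four atoms, and the four links of that ring are the four bonds that change. The nitrogen, both methyl groups, the hydroxyl group of ethanol and the second hydrogen on C9 each stay on the atom that carries them in the reactants.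

The product, `C[C@H:9](O)[C@:8](C)(N)[OH:2]`, is one open-chain molecule built on the new carbon-carbon bond. C8 now bears a methyl group, an amino group, the hydroxyl group made from O2 and the former H9, and C9. C9 now bears a methyl group, its hydroxyl group, one hydrogen and C8. Both carbons are drawn as stereocentres, and the two hydroxyl groups stand on adjacent carbons.

Geometries from B3LYP-D3(BJ)/def2-SVP; on them electronic energies in the gas phase, barriers from the separated molecules. Between M06-2X/def2-TZVP and ωB97M-V/def2-TZVP this step's barrier moves by +0.7 kcal/mol: from 76.1 kcal/mol to 76.8 kcal/mol. The 89 steps of its class computed alike show +0.6 kcal/mol in the median for that change, eight of ten between -0.9 kcal/mol and +1.2 kcal/mol: this step lies inside that span. What to allow for on a next step of this class computed alike: 1.5 kcal/mol around the barrier at M06-2X/def2-TZVP with the class's median added, as in eight of ten or more of these steps. On this step itself 76.1 kcal/mol with the median added gives 76.7 kcal/mol, 0.1 kcal/mol from the 76.8 kcal/mol at ωB97M-V/def2-TZVP: within that allowance; with nothing added the two barriers lie 0.7 kcal/mol apart; this step is one of the 89 steps counted.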